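In `N/[C:6](O)=[C:9](/N)[CH2:1][C:5](=O)O>>N[C:6](O)([C:5](=O)O)[C:9](N)=[CH2:1]` one bond has to be made, C5-C6, and one has to be broken, C1-C5. The steps of its class are taken from two public data sets and computed anew: those in which the same pattern of bonds between the same elements forms, breaks and changes in order. The reactant is an open chain of four carbons, C5, C1, C9 and C6 in that order, and it carries no formal charge. C5 is the carbon of a carboxylic acid group, with a carbonyl oxygen and a hydroxyl group. C1 is a methylene carbon with two hydrogens, bonded to C5 and to C9. C9 and C6 are the two ends of the carbon-carbon double bond of the reactant. C9 bears an amino group beside C1. C6 bears an amino group and a hydroxyl group on the same carbon, and no hydrogen. The carboxylic acid group is the unit that changes its partner: C5 leaves C1 and becomes attached to C6, two atoms along the chain. The group itself stays intact, and every bond to hydrogen, nitrogen and oxygen stays as drawn. In the same step the double bond changes its place: C1-C9 rises to a double bond, and C6-C9 drops to a single bond. At the saddle point the reacting atoms C1, C5, C6 and C9 form a ring of four atoms. The product is an isomer of the reactant and, like it, an open chain. Its new features are the C5-C6 bond, which leaves C6 with four single bonds, to the amino group, the hydroxyl group, C5 and C9, and a terminal methylene end at C1. On geometries from B3LYP-D3(BJ)/def2-SVP throughout: electronic energies in the gas phase, with barriers from the minimum at the reactant end of the path. The barrier of this step: 58.5 kcal/mol at B3LYP/def2-SVP; 58.1 kcal/mol at B3LYP-D3(BJ)/def2-SVP; the move, -0.4 kcal/mol. Over 808 steps of the class, computed alike, that change has a median of -0.4 kcal/mol; its middle eight tenths run from -1.4 kcal/mol to +0.4 kcal/mol: this step lies inside that span. The class's median move, -0.4 kcal/mol, is small: what counts on a next step of this class computed alike is the allowance: the barrier at B3LYP/def2-SVP with the median added came within 1.0 kcal/mol of the barrier at B3LYP-D3(BJ)/def2-SVP in eight of ten or more of these steps. For this step the sum is 58.1 kcal/mol and the barrier at B3LYP-D3(BJ)/def2-SVP 58.1 kcal/mol: 0.0 kcal/mol apart, within the allowance; taken as it is, the barrier at B3LYP/def2-SVP misses that at B3LYP-D3(BJ)/def2-SVP by 0.4 kcal/mol; this step is one of the 808 steps counted.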